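The question is how high the barrier of the step `Fc1cccc([C:4]#[N+:2][O-:6])c1.CC(=O)[C:3]#[CH:1]>>CC(=O)[c:3]1[o:6][n:2][c:4](-c2cccc(F)c2)[cH:1]1` stands and what its transition state looks like. The forecaster reasoned that the ketone conjugated with the triple bond should make the alkyne strongly electron-poor. It thought the other molecule would act as a modest nucleophilic dipole.

As drawn, from left to right, this step is a 1,3-dipolar cycloaddition of a nitrile oxide to an alkyne.

Partner A is `[O-:6][N+:2]#[C:4]c1cccc(F)c1`, which bears N2, C4 and O6, and partner B is `[CH:1]#[C:3]C(C)=O`, which bears C1 and C3. In partner A, C4 carries the fluorinated aryl ring and N2 stands between C4 and O6. In partner B, C1 carries the hydrogen and C3 carries the acetyl group. As drawn, C4-C1 and O6-C3 form, and the five-membered ring of the product closes through C3, O6, N2, C4 and C1.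

The forecaster mistakenly argued that the largest frontier coefficient at the nucleophilic end should sit on C4, though in a nitrile oxide that end is the oxygen; it also argued that C1 would be the most electrophilic site of the alkyne. It reasoned that C4-C1 should be the shorter contact at the transition state and that O6-C3 should stay the longer one. The forecaster judged that the free-energy barrier should combine an electronic barrier with an entropic penalty for bringing two molecules together. It expected the acetyl group to lower the barrier somewhat, and it thought the remote fluorine would change little. The forecaster reasoned that a strongly exergonic step should have its transition state toward the reactant side, and it concluded that the saddle point would be early.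

The answer from the calculation goes in order: geometry, then bond orders, then energies. The optimised structure has C4-C1 measuring 2.16 Å at the transition state; the forecast of 2.15 Å for C4-C1 came out 0.01 Å too short, which counts as a hit. At the oxygen end of the forming ring, the calculation places O6-C3 measuring 2.45 Å. The forecast of 2.45 Å for O6-C3 came out exactly right, which counts as a hit. The path then runs on to C4-C1 measuring 1.43 Å at the product end of the path and O6-C3 measuring 1.35 Å.

The bond orders are of Wiberg's kind, in the IAO basis and the charges are IAO charges, at B3LYP-D3(BJ)/def2-SVP. The next question is how far the bonds have come. The two new contacts appear as C4-C1 with a bond order of 0.29 at the transition state and O6-C3 with a bond order of 0.16. Within the two partners, the calculation has N2-O6 with a bond order of 1.45, C4-N2 with a bond order of 2.07 and C1-C3 with a bond order of 2.57. Expressed as progress, C4-C1 has made 23% of its change in bond order, and O6-C3 has made 14% of its change in bond order. On average the two forming bonds stand at 19% of their change in bond order, with a synchronicity of 0.74 at the transition state. Along the path O6-C3 lags behind C4-C1, and the path has a single stage. Partner A has given up 0.04 e of charge at the transition state, and partner B has taken up 0.04 e of charge at the transition state. Where on the path, then, does the saddle point lie? The blind forecast that the transition state would be early holds: the saddle point is early.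

That leaves the energies. Here the level is ωB97M-V/def2-TZVP//B3LYP-D3(BJ)/def2-SVP in the gas phase, energies are told in free energy (low modes after Grimme, 1 M) and a barrier is measured from the separated molecules, save where something else is named. The whole step comes to a reaction energy of -71.2 kcal/mol at ωB97M-V/def2-TZVP//B3LYP-D3(BJ)/def2-SVP in the gas phase, in free energy (low modes after Grimme, 1 M), between the separate, relaxed molecules of the two sides. The price of deforming the partners is split between them: the electronic distortion energy of partner B at B3LYP-D3(BJ)/def2-SVP in the gas phase, 5.0 kcal/mol, is smaller than that of partner A, 15.4 kcal/mol. Set against this price stands an electronic interaction energy of -13.1 kcal/mol between the two distorted partners at the transition state at B3LYP-D3(BJ)/def2-SVP in the gas phase. The electronic profile has a barrier of 7.2 kcal/mol at B3LYP-D3(BJ)/def2-SVP in the gas phase, in electronic energy, above the separated molecules. Counted in free energy, the step has a barrier of 23.8 kcal/mol at ωB97M-V/def2-TZVP//B3LYP-D3(BJ)/def2-SVP in the gas phase, in free energy (low modes after Grimme, 1 M), above the separated molecules. The blind forecast of 24.0 kcal/mol for the barrier in free energy (low modes after Grimme, 1 M) above the separated molecules at ωB97M-V/def2-TZVP//B3LYP-D3(BJ)/def2-SVP in the gas phase came out 0.2 kcal/mol too high, which counts as a hit.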